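A forecaster was given the structures, the bonds that change, the level, the medium and the question, and it saw no number of the calculation: no energy, no length, no bond order. The reaction as drawn is `[C@H]1(n2c(=O)n(c(=O)n2CC=C1)CS)[C@@](OC)([NH2+:7]CCC)[O-:6].c1ccc[nH:9][c:8]1=[O:10]>>c1(n2n(c(n1CS)=O)[C@H](C=CC2)[C@@]([OH:6])(OC)[NH:7]CCC)=O.[c:8]1(cccc[n:9]1)[OH:10]`. In kind, the step is a proton relay through 2-pyridone which converts a zwitterionic tetrahedral adduct into the neutral one. The substrate has a tetrahedral carbon that bears N7, O6, a methoxy group and a ring carbon. N7 carries the positive formal charge and also bears H7, and O6 carries the negative one. The pyridone is a six-membered ring in which N9 bears H9 and C8 bears O10. On the product side, the former H9 stands on O6 and the former H7 stands on O10. Two bonds form, O6-H9 and H7-O10, and two break, N7-H7 and N9-H9.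

The forecaster pictured a relay in which the pyridone would hand H9 to O6 and would take H7 onto O10. It argued that the separated charges of the substrate would be very unfavourable. It reasoned that the step would cancel that separation. The forecaster concluded that the well of the reactants should be shallow, and that this should govern the barrier. It argued that an alkoxide beside an ammonium group should be a very strong base, so H9 should be drawn strongly toward O6. It judged H7 on N7 to be acidic as well. The forecaster thought that O10 would grow more basic with the loss of H9 from N9, and that this should couple the two motions. At the saddle point both protons were expected to be clearly in flight. H9 should stand between N9 and O6, leaning slightly toward O6, and N7-H7 should be clearly stretched.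

Behind the energies and geometries stands a neural network potential named OrbMol v2. Barriers count from the path's first minimum, in gas-phase electronic energy, where nothing else is named; at the start of the path the molecules lie together as a single complex. The step has a barrier that comes to 4.2 kcal/mol. The blind guess of 3.5 kcal/mol for the barrier turned out 0.7 kcal/mol too low. Next comes a reaction energy that comes to -2.1 kcal/mol between the path's two minima, the products staying together as one complex. The path was traced from a single starting conformer.

The geometry of the saddle point can now be read bond by bond. GFN2-xTB provided the bond orders, of Wiberg's kind. The two bonds to H9 carry a bond order of 0.50 for O6-H9 at the saddle and a bond order of 0.37 for N9-H9. The two bonds to H7 carry a bond order of 0.68 for N7-H7 and a bond order of 0.20 for H7-O10. The ring bond to the oxygen of the pyridone has a bond order of 1.38 for O10-C8.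

The lengths give the same structure in ångström. The reactants show N7-H7 at 1.04 Å at the path's start and N9-H9 at 1.05 Å at the start of the path. The products show O6-H9 at 0.99 Å at the product end and H7-O10 at 1.00 Å at the path's end. Around the pyridone, the saddle point shows N9-H9 at 1.34 Å at the saddle and H7-O10 at 1.47 Å at the saddle point. On the side of the substrate's nitrogen, the same structure has N7-H7 measuring 1.11 Å at the transition state. The forecast of 1.19 Å for N7-H7 came out 0.08 Å too long. At O6, the computed structure shows O6-H9 at 1.15 Å at the saddle. The forecast of 1.18 Å for O6-H9 ended up 0.03 Å too long. The potential approximates ωB97M-V with def2-TZVPD. To agree with DFT on steps of this kind, the energy of the saddle point was lowered by three tenths of a kcal/mol.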